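What happens when this substrate meets the phthalimide oxyl, and how high is the barrier?

Start with the drawing, since everything we can say first comes from it: `C1[C@@H](C(=O)N(C1)c1ccc(cc1F)[C@H:5](N(C)C)C)NS(c1cc2ccc(cc2cc1)Cl)(=O)=O.O=C1[N:2]([O:8])C(=O)c2ccccc12>>O=C1[C@H](CCN1c1c(cc(cc1)[C:5](N(C)C)C)F)NS(c1cc2ccc(cc2cc1)Cl)(=O)=O.O=C1[N:2]([OH:8])C(c2ccccc12)=O`. In the substrate, C5 carries H5, a methyl group, a dimethylamino nitrogen and a fluorinated aryl ring. In the phthalimide oxyl, O8 sits on N2, and N2 is flanked by the two carbonyl groups of the imide ring. O8 is drawn as the radical centre on the left. On the right, O8 bears the former H5 and C5 is drawn as the radical centre. So H5-O8 forms and C5-H5 breaks.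

Read left to right, the step is a hydrogen atom transfer to the phthalimide N-oxyl radical.

Now let us think it through as someone with only the drawing would. The forecaster saw the drawings, the changing bonds, the method and the questions, but no number. The forecaster reasoned that a benzylic carbon alpha to a tertiary amine should hold H5 weakly. It expected the radical at C5 to draw stabilisation from the nitrogen lone pair and from the fluorinated ring. The forecaster argued that charge transfer from this carbon-hydrogen bond toward the electrophilic oxyl should lower the transition state. It reasoned that the lost zero-point energy of the transferring hydrogen's stretch should lower the free energy barrier. The forecaster concluded that these effects should keep the barrier down. The forecaster reasoned that the transition state should be slightly early. It expected C5-H5 to be moderately stretched there with H5-O8 slightly longer.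

Next, the geometry. For scale, the calculation yields a C5-H5 length of 1.11 Å in the path's first minimum and H5-O8 at 0.98 Å at the path's end. The optimised saddle structure has 1.39 Å for H5-O8 and 1.23 Å for C5-H5 at the saddle point. The forecast of 1.30 Å for H5-O8 proved 0.09 Å too short. For the breaking bond, the guess of 1.25 Å for C5-H5 proved 0.02 Å too long. On the oxyl side, the three structures show N2-O8 of length 1.25 Å at the start of the path, N2-O8 at 1.31 Å at the transition state and N2-O8 at 1.36 Å in the path's last minimum.

That brings us to your second question: how high is the step? The zero is the two partners' complex, in gas-phase free energy (low modes treated after Grimme, 1 atm and 298 K). The origin of the energies and coordinates is OrbMol v2, which is a neural network potential. The potential was built to copy ωB97M-V with def2-TZVPD. A small network taught on similar steps at the potential's target DFT level corrected each electronic energy. The calculation arrives at an activation barrier of 21.3 kcal/mol. The blind forecast of 7.5 kcal/mol for the barrier ended up 13.8 kcal/mol too low. Last comes an energy change of 3.6 kcal/mol between the path's two minima, with the products still together as one complex. The start is one located arrangement of the partners, in one conformer, which need not be the lowest. The correction enters the electronic energy only, and the thermal terms are the potential's own.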